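What does it take to open this ring, `COC(=O)C[n:7]1[n:1][cH:6][n:8][n:4]1>>COC(=O)C[N-:7][N+:1]#[CH:6].[N:8]#[N:4]`, and what does the transition state look like along the way?

The forecaster's first thought on seeing these structures was that the ring should be hard to break. Let us take this slowly, in the order open to somebody who has only the drawing. Two questions are worth keeping apart: how high the climb is, and what the saddle point looks like.

The step drawn here, read from left to right, is a loss of dinitrogen from a 2-substituted tetrazole to a nitrile imine.

Keep your eye on the drawing for a moment. The ring of the reactant has five atoms, four nitrogens and one carbon. N7 carries a methylene group, and that methylene group leads on to a methyl ester. C6 carries the one ring hydrogen. Two ring bonds break, C6-N8 and N7-N4. That frees N8 and N4 as dinitrogen, in which N4-N8 is drawn as a triple bond. N7, N1 and C6 stay joined in a chain, with the ester arm still on N7. In that chain C6-N1 is drawn as a triple bond, N1 has a formal positive charge and N7 a formal negative one. Keep these labels in mind, for everything below refers to them.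

Now follow the forecaster's reasoning on the height of the climb. It reasoned that both breaking bonds are short, strong ring bonds, so that the barrier should be high. The forecaster thought that the ester arm on N7 would offer little help, because its pull through the saturated carbon should be weak. The nitrile imine was expected to be a high-energy product, so the forecaster judged the step to be uphill in electronic energy. The forecaster inferred a single estimate of the barrier from these points.

And the geometry at the saddle point? The forecaster reasoned that N7-N4, a nitrogen-nitrogen single bond, would be the weaker of the two and would stretch further. It expected C6-N8 to stretch less, and it guessed a distance for each bond. The forecaster pictured an uphill step with the ring largely torn open at the saddle point, and it expected a late transition state.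

We now have the drawing and a set of arguments, so we can go to the calculation and take one question at a time.

One note on the energies that come now: here the level is PBE0-D3(BJ)/def2-TZVP//B3LYP-D3(BJ)/def2-SVP in the gas phase, energies are told in free energy (harmonic, 1 M) and a barrier is measured from the minimum at the reactant end of the path, save where something else is named. The calculation arrives at a barrier that comes to 45.4 kcal/mol in free energy (harmonic, 1 M) above the minimum at the reactant end of the path at PBE0-D3(BJ)/def2-TZVP//B3LYP-D3(BJ)/def2-SVP in the gas phase. The blind forecast of 39.0 kcal/mol for the barrier in free energy (harmonic, 1 M) above the minimum at the reactant end of the path at PBE0-D3(BJ)/def2-TZVP//B3LYP-D3(BJ)/def2-SVP in the gas phase lies 6.4 kcal/mol under the calculated value. For the step from end to end, the computed value is a reaction energy that comes to 20.8 kcal/mol in free energy (harmonic, 1 M) between the minima at the two ends of the path at PBE0-D3(BJ)/def2-TZVP//B3LYP-D3(BJ)/def2-SVP in the gas phase.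

Next come the two breaking bonds. The path starts from a C6-N8 distance of 1.35 Å at the reactant end of the path and an N7-N4 distance of 1.33 Å. Go to the saddle point, and the optimised structure has a C6-N8 distance of 1.81 Å at the transition state. The forecast of 1.95 Å for C6-N8 is 0.14 Å longer than the calculated value and counts as a hit. The same structure has an N7-N4 distance of 2.21 Å. The forecast of 2.15 Å for N7-N4 is 0.06 Å shorter than the calculated value and counts as a hit.

What kind of point is this? It is a saddle point with a single imaginary frequency of 476i cm-1. Look at that mode itself: of the stretching of the two breaking bonds in the imaginary mode, C6-N8 makes up 89%.

To say how far the bonds have come we need a yardstick: by bond order is meant the Wiberg bond order in the IAO basis, by charge the IAO charge, at B3LYP-D3(BJ)/def2-SVP. The saddle point shows C6-N8 with a bond order of 0.52 at the transition state and N7-N4 with a bond order of 0.30. Alongside them stand C6-N1 with a bond order of 1.95 and N4-N8 with a bond order of 2.55.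

The two atoms that leave as dinitrogen can be followed by their charges. The path starts with N4 with a charge of -0.10 e at the reactant end of the path and N8 with a charge of -0.20 e. At the saddle point the same two atoms appear as N4 with a charge of -0.04 e at the transition state and N8 with a charge of -0.04 e.

How far has each breaking bond come? C6-N8 has made 63% of its change in bond order, and N7-N4 has made 77% of its change in bond order. On average the two breaking bonds stand at 70% of their change in bond order. As for the sequence, along the path N7-N4 changes before C6-N8. The path runs in one stage, with a synchronicity of 0.90 at the transition state. On the position of the saddle point along the path, the blind forecast that the transition state would be late holds: the saddle point is late. For steps of this kind the more reliable ωB97M-V/def2-TZVP puts the reaction energy about 5 kcal/mol lower than PBE0-D3(BJ)/def2-TZVP does, which would make it about +16 kcal/mol in free energy for this step.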